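As drawn, `C[c:9]1[c:3](N)[c:4](C)[nH][c:5]1O>>C[C:9]1=[C:3](N)[C@@:4]2(C)N[C@@:5]12O` starts from a five-membered ring in which a hydroxy group sits on C5, a methyl group on C4, an amino group on C3 and a methyl group on C9, while a nitrogen bearing a hydrogen links C4 to C5. The steps of one class all share one pattern of changing bonds between the same elements; in this step a carbon-carbon bond forms, an aromatic carbon-carbon bond becomes a double bond, two aromatic carbon-carbon bonds become single bonds and two aromatic carbon-nitrogen bonds become single bonds; the members are steps that start from one molecule, taken from two public data sets and computed anew. Of a structure only the changing bonds, and which of them have an atom in common, decide on membership; 9 non-hydrogen atoms is the largest member's size. The reactant `C[c:4]1[nH][c:5](O)[c:9](C)[c:3]1N` is a pyrrole in which each of the four ring carbons bears a group. C4 and C5 are the two carbons bonded to the nitrogen, and they are not bonded to each other in this structure. Between them on the other side of the ring lie C3 and C9. In the step, C5-C4 forms as a new bond across the ring. C5-C9 drops to a single bond, C3-C4 drops to a single bond, and C3-C9 rises to a double bond. The product `C[C:9]1=[C:3](N)[C@@:4]2(C)N[C@@:5]12O` has a three-membered ring of C4, C5 and the nitrogen, sharing the new bond with a four-membered ring of C3, C4, C5 and C9. The double bond of the product lies in the four-membered ring, between the amino-bearing C3 and the methyl-bearing C9. C4 now bears its methyl group, the nitrogen, C3 and C5; C5 bears its hydroxy group, the nitrogen, C9 and C4. One level throughout, B3LYP-D3(BJ)/def2-SVP, geometries and harmonic frequencies included; 298.15 K, an ideal gas at 1 atm; in this class one molecule passes through the saddle point; each barrier is taken from the minimum at the reactant end of the path. To reach a free energy of activation the electronic barrier is corrected for zero-point energy, for thermal enthalpy and, through minus the temperature times its change, for entropy. For this step the calculation gives 84.6 kcal/mol in electronic energy and 83.4 kcal/mol in free energy: its correction is -1.2 kcal/mol. The class is counted over 58 steps: their median correction is -1.8 kcal/mol, and four in five of them fall between -2.8 kcal/mol and -0.9 kcal/mol; the step told here lies inside that range. For a further step of the class: its electronic barrier less 1.8 kcal/mol, margin 1.0 kcal/mol: enough in at least four of five counted steps. Checked on this step itself: 82.8 kcal/mol from the rule, 83.4 kcal/mol from the calculation, a distance of 0.6 kcal/mol, inside the margin.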